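Given the drawn reaction `C1(O[C@@H]([C@@H]2O[C@H](/C=C/C)[C@H]([OH:2])C=C21)C)=O.CN(C)c1cc[n+:8]([C:7](=O)C)cc1.CC(C)C([O-:3])=O>>O=[C:7]([O:2][C@@H]1C=C2C(=O)O[C@@H]([C@@H]2O[C@@H]1/C=C/C)C)C.[OH:3]C(=O)C(C)C.c1cc(N(C)C)cc[n:8]1`, what is the barrier, and how long are O2-C7 and O2-H2 at the transition state? The substrate is bicyclic: a six-membered ring holding one oxygen is fused to a five-membered ring that contains an ester group. Its hydroxyl group consists of O2 and H2. The acetyl dimethylaminopyridinium carries its acetyl carbon C7 on the ring nitrogen N8 and bears a positive formal charge, while the isobutyrate bears a negative formal charge on O3. On the right of the arrow stand the acetate ester of the substrate, the neutral acid with the former H2 on O3, and the neutral pyridine with its dimethylamino group. Reading across the arrow, O2-C7 forms and H2-O3 forms, while C7-N8 breaks and O2-H2 breaks. The drawing shows an acyl transfer from an acyl pyridinium ion to an alcohol, with a carboxylate taking the proton.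

The forecaster had the drawings, the changing bonds, the method and what was asked, but no number. The forecaster pictured one concerted, asynchronous transition state. The forecaster reasoned that the reactants in the gas phase would form a tight ion pair. It reasoned that part of this electrostatic stabilisation would be lost as the charges are neutralised. It also expected the transition state to remain a compact ion pair. The ring oxygen and the adjacent ring substituents should make O2 slightly less nucleophilic and somewhat hindered. Bringing O2 to C7 should add a further cost of reorganisation. The base acting directly on the attacking hydroxyl group should offset this. The forecaster argued that nucleophilic attack needs substantial alkoxide character at O2, so O2-C7 should be fairly developed at the transition state. It expected a carboxylate in the gas phase to be a weaker base than an alkoxide, so the proton should move mainly in concert with bond formation. O2-H2 should be clearly stretched, with the proton nearer O2 than O3.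

Now the calculation. Both energies and geometries come from OrbMol v2, a neural network potential. The potential approximates ωB97M-V with def2-TZVPD. The electronic energies were corrected by a small network taught on similar steps at the potential's target DFT level. Barriers are counted from the minimum on the reactant side, as gas-phase electronic energy; in that minimum the molecules form one complex. Bond orders are Wiberg values, from GFN2-xTB.

For the height of the step, the computation gives a barrier of 3.1 kcal/mol. The blind forecast of 11.0 kcal/mol for the barrier was 7.9 kcal/mol too high. The step as a whole has an energy change of -18.8 kcal/mol between the minima at either end, the products lying together as one complex. The start is one located arrangement of the partners, in one conformer, which need not be the lowest.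

At the forming ester linkage the optimised structures have O2-C7 at 1.37 Å at the path's product end and an O2-C7 distance of 2.07 Å at the saddle. The guess of 1.75 Å for O2-C7 was 0.32 Å too short. At the ring nitrogen they have C7-N8 measuring 1.48 Å at the reactant end and a C7-N8 distance of 1.52 Å in the transition structure. The bonding analysis assigns a C7-N8 bond order of 0.85 and an O2-C7 bond order of 0.24. Around the proton come an H2-O3 distance of 1.23 Å in the transition state and an H2-O3 distance of 0.98 Å in the path's last minimum. H2 carries an H2-O3 bond order of 0.40 at the transition state and an O2-H2 bond order of 0.43. Finally, the hydroxyl group of the substrate shows an O2-H2 separation of 1.00 Å at the path's start and an O2-H2 distance of 1.18 Å at the saddle. The guess of 1.18 Å for O2-H2 turned out right to the printed digit. Zero-point energy is missing from the electronic energies, and a hydrogen moves in this step. At the end of this path the pyridine has left the carbon; a shallow tetrahedral adduct on the way is not ruled out at the reference level.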